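What sits on the reacting atoms in `C[SiH:3](C)[CH2:2]/[CH:8]=[CH:5]/c1ccc([N+](=O)[O-])cc1>>C[SiH:3](C)[C@@H:5](c1ccc([N+](=O)[O-])cc1)[CH:8]=[CH2:2]`? On the left, Si3 carries one hydrogen and two methyl groups, and its fourth bond goes to C2, a methylene carbon. C2 is joined to C8, which bears one hydrogen and is double-bonded to C5. C5 bears one hydrogen and a benzene ring, and that ring has a nitro group at the position para to C5.

Which atom does the silyl group end up on? On the right, Si3 stands on C5, the carbon that carries the ring. Its hydrogen and both methyl groups come along with it. C5 now has four different groups around it: hydrogen, the nitrophenyl ring, the silyl group and a vinyl group, and the product is drawn with one configuration at that centre. C2 has become the methylene end of the vinyl group, still with its two hydrogens.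

Which bonds have to change? Si3-C5 forms and Si3-C2 breaks. C2-C8 rises to a double bond, and C8-C5 drops to a single bond. That makes one new bond, one lost bond and a double bond shifted by one position along the chain. No hydrogen changes its atom, and the ring, the nitro group and the methyl groups are the same as drawn on both sides of the arrow.

What kind of event is this, then? The silyl group passes from one end of the three-carbon chain C2, C8, C5 to the other, and C8 has both its carbon neighbours on either side of the arrow.

How high is the pass between the two ends of this shift?

No structure was relaxed in a solvent: each number there rests on single points at the gas-phase geometries and is set against the gas phase; energies are electronic, at B3LYP-D3(BJ)/def2-SVP, the barrier counted from the minimum at the reactant end of the path; 0.5 kcal/mol or less counts as about the same. The calculation gives the shift a barrier of 45.6 kcal/mol in the gas phase.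

For acetonitrile, the conductor-like model lowers the barrier by 2.8 kcal/mol; SMD lowers it by 2.4 kcal/mol. For toluene, the conductor-like model lowers the barrier by 1.3 kcal/mol; SMD lowers it by 0.6 kcal/mol. In the conductor-like model the barrier comes out 1.5 kcal/mol lower in acetonitrile than in toluene.

Charges are IAO charges. The labelled atoms are Si3, C2, C8 and C5 as drawn: Si3-C5 forms, Si3-C2 breaks, C2-C8 rises to a double bond and C8-C5 drops to a single bond. Signs aside, the labelled atoms bear 0.15 e more charge at the transition state than at the reactant end of the path. In every 100 steps computed alike whose labelled atoms bear over 0.10 e more charge, signs aside, at the transition state, acetonitrile in the conductor-like model lowers the barrier in 62, raises it in 17 and leaves it about the same in 21: this step belongs to the 62 with the lower barrier; in SMD acetonitrile lowers this step's barrier.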